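`C[C:6]#[N+:4][O-:8].C/[N:3]=[CH:9]/CC(F)(F)F`

Two bonds have to be made, C6-N3 and O8-C9, in the reaction `C[C:6]#[N+:4][O-:8].C/[N:3]=[CH:9]/CC(F)(F)F>>C[C:6]1=[N:4][O:8][C@@H:9](CC(F)(F)F)[N:3]1C`. As drawn, from left to right, this step is a 1,3-dipolar cycloaddition of a nitrile oxide to an imine.

What does each molecule bring to these bonds? The left-hand molecule, `C[C:6]#[N+:4][O-:8]`, offers a chain of three reacting atoms: C6, N4 and O8. C6 is triply bonded to N4, N4 carries a formal positive charge, and O8, at the end of the chain, carries a formal negative charge. The right-hand molecule, `C/[N:3]=[CH:9]/CC(F)(F)F`, offers two reacting atoms, the doubly bonded pair N3 and C9.

Which atom goes to which? The carbon end of the chain, C6, bonds to the nitrogen N3. The oxygen end, O8, bonds to the carbon C9. Both bonds form in the same step.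

What becomes of the bonds already there? None is cut: every pair of atoms bonded at the start is still bonded in the product, `C[C:6]1=[N:4][O:8][C@@H:9](CC(F)(F)F)[N:3]1C`. N3-C9 drops to a single bond. C6-N4, triple in the left-hand molecule, stands as a double bond in the product. N4-O8 is drawn single on both sides, and the formal charges on N4 and O8 are gone from the product.

What does the product look like? The atoms C6, N4, O8, C9 and N3 make up a five-membered ring in it, with C6-N4 as its one double bond.

What sits at the reacting atoms? C6 bears a methyl group, and so does N3. C9 bears one hydrogen and a methylene group, and that methylene group carries a trifluoromethyl group, one carbon away from C9. N4 and O8 bear no group at all. In the product, C9 is bonded to O8, N3, that hydrogen and the methylene carbon, and it is drawn as a stereocentre with one configuration.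

Where along the path does the saddle point stand? A path was followed from it down to both ends of the step. At the saddle point the reacting atoms form a ring of five atoms.

How far a bond has come means the share that it has made of its change in Wiberg bond order between the path's two ends; energies are electronic, at B3LYP-D3(BJ)/def2-SVP, in the gas phase, counted from the complex of the two partners. 15.6 kcal/mol up to the saddle point, -32.9 kcal/mol from end to end of the path. At the saddle point C6-N3 measures 2.02 Å (bond order 0.33) and O8-C9 measures 2.40 Å (bond order 0.18).

The 49 steps of its class, computed alike, have a median of 24% for how far the two forming bonds have come at the saddle point, and eight of ten lie between 20% and 27%; here it is 25% on the mean: this step lies inside that span. These steps split at their median reaction energy, -33.2 kcal/mol: the more downhill half has its saddle points at a median of 23%, the other half at 25%: in this class the bonds have come less far at the saddle points of the more downhill steps; this step is of the less downhill half. Its class beside two others computed alike, in the order of their median reaction energies; each gives that median and the median of how far the bonds have come at the saddle points: 37 steps of the kind a 1,3-dipolar cycloaddition of a nitrile ylide to a nitrile: -58.2 kcal/mol, 23%; this step's own class, 49 steps: -33.2 kcal/mol, 24%; 78 steps of the kind a [2,3]-sigmatropic rearrangement of a propargylic sulfenate to an allenyl sulfoxide: +4.1 kcal/mol, 50%. In this step's class the bonds have come within 4 points of the class's median in eight of ten or more of the steps: so much to allow for on a next step of the class; less far the more downhill that next step is. At the more reliable ωB97M-V/def2-TZVP the median reaction energy for the [2,3]-sigmatropic rearrangement of a propargylic sulfenate to an allenyl sulfoxide would be about -4 kcal/mol in place of +4.1 kcal/mol, so over half of the steps counted for it are downhill, not uphill.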